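`CC(=O)Oc1cccc[c:8]1[O:1]/[CH:9]=[N:5]/C`

The aryl ring carries two oxygen substituents on neighbouring carbons. C8 bears O1, and the ring carbon next to C8 bears the acetoxy group. O1 is tied to C9, which carries one hydrogen and a double bond to N5, and N5 bears a methyl group. The step as drawn is `CC(=O)Oc1cccc[c:8]1[O:1]/[CH:9]=[N:5]/C>>CC(=O)Oc1cccc[c:8]1[N:5](C)[CH:9]=[O:1]`.

As drawn, from left to right, this step is a Chapman rearrangement.

Reading the drawing, C8-N5 forms and C8-O1 breaks, so the aryl group moves from O1 to N5. O1-C9 rises to a double bond, and C9-N5 drops to a single bond. On the right, N5 carries the methyl group, C9 and the aryl carbon C8, and the acetoxy group stays where it was.

The forecaster pictured C8 bonded to O1 and N5 at once. The forecaster reasoned that the ring around C8 would be partly disrupted there. That passage should make the step thermally demanding. The acetoxy oxygen next to C8 would give little help to negative charge building at C8, and its inductive pull should offer a small compensation. The methyl group should make N5 a reasonable nucleophile. The right-hand structure should lie far below the left-hand one, and that large driving force should keep the transition state from sitting late. The geometry to be reached should keep it from sitting very early. The forecaster expected the lone pair on N5 to engage C8 first, with cleavage of C8-O1 coming after. The path should cross one saddle in a single passage, with no plateau on the way.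

What follows is electronic energy at B3LYP-D3(BJ)/def2-SVP in the gas phase, with each barrier counted from the minimum at the reactant end of the path, wherever nothing else is named. Bond orders are Wiberg bond orders in the IAO basis and charges are IAO charges.

For the bonds at C8, once 23% of the stretch of the path in which the bonds change lies behind, the electronic energy at B3LYP-D3(BJ)/def2-SVP in the gas phase has come to 34.4 kcal/mol above the minimum at the reactant end of the path; C8-N5 measures 2.03 Å (bond order 0.21), C8-O1 measures 1.53 Å (0.83).

Where does the transition state lie? The transition state lies at 46% of the stretch of the path in which the bonds change. The blind forecast that the transition state would be central holds: judged by how far the bond changes have come at the transition state, 46% on average (under 40% early, over 60% late), the transition state is central; the per cent of the stretch says where it lies on the way, which is another measure.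

How high is that saddle? The calculation gives a barrier that comes to 44.1 kcal/mol above the minimum at the reactant end of the path, in electronic energy at ωB97M-V/def2-TZVP//B3LYP-D3(BJ)/def2-SVP in the gas phase. The path's own energies show a barrier that comes to 43.4 kcal/mol above the minimum at the reactant end of the path, in electronic energy at B3LYP-D3(BJ)/def2-SVP in the gas phase. The blind forecast of 38.0 kcal/mol for the barrier in electronic energy above the minimum at the reactant end of the path at B3LYP-D3(BJ)/def2-SVP in the gas phase lies 5.4 kcal/mol under the calculated value.

Do the two bonds at C8 change together or one after the other? The blind forecast that C8-N5 would change before C8-O1 along the path stays open: the calculation does not settle it. C8-N5 has made half of its change by 46% of the stretch of the path in which the bonds change, and C8-O1 has made half of its change by 51% of that stretch.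

On the shape of the path, the blind forecast that the path would run in one stage holds: along the path the bonds change in one stage.

For C8-N5 and C8-O1 beyond the saddle, once 50% of the stretch of the path in which the bonds change lies behind, the electronic energy at B3LYP-D3(BJ)/def2-SVP in the gas phase has come to 43.0 kcal/mol above the minimum at the reactant end of the path; C8-N5 measures 1.81 Å (bond order 0.57), C8-O1 measures 1.76 Å (0.50).

The path goes on beyond the point at 50% of that stretch: the energy there is still 63.7 kcal/mol above the minimum at the product end of the path. The whole step has a reaction energy that comes to -20.7 kcal/mol between the minima at the two ends of the path, in electronic energy at B3LYP-D3(BJ)/def2-SVP in the gas phase.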